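`CC1(/[CH:5]=[N:2]/C)CO1.O=[CH2:7]`

Which bonds have to be made and broken among C5, N2, C7 and H7 is read from the drawn reaction `CC1(/[CH:5]=[N:2]/C)CO1.O=[CH2:7]>>CC1([CH2:5][N:2](C)[CH:7]=O)CO1`. A carbon-hydrogen bond forms, a carbon-nitrogen bond forms, a carbon-hydrogen bond breaks and a carbon-nitrogen double bond becomes a single bond: this step and the other members of its class, steps that start from two molecules, taken from a public data set and computed anew, share this pattern of bonds. Membership goes by the changing bonds and by which of them share an atom, not by what else the molecules bear; the largest member has 9 non-hydrogen atoms. C5-H7 and N2-C7 are the two bonds that form, C7-H7 is the bond that breaks, and C5-N2 drops to a single bond. The imine `C/[N:2]=[CH:5]/C1(C)CO1` has C5 doubly bonded to N2; C5 carries one hydrogen, and N2 carries a methyl group. The remaining substituent on C5 is a carbon of an epoxide, a three-membered ring of two carbons and one oxygen. That ring carbon also bears a methyl group, and the third ring atom is a methylene carbon. The partner `[CH2:7]=O` is formaldehyde: C7 is doubly bonded to oxygen and bears two hydrogens, one of which is H7. At the saddle point C5, N2, C7 and H7 form a ring of four atoms. In the product `C[N:2]([CH:7]=O)[CH2:5]C1(C)CO1`, N2 is an amide nitrogen bearing its methyl group, the formyl carbon C7 and C5, which is now a methylene carbon with the former H7 as its new hydrogen. Counted from the separated molecules: electronic energies, gas phase, geometries from B3LYP-D3(BJ)/def2-SVP throughout. This step's barrier reads 47.3 kcal/mol at M06-2X/def2-TZVP and 47.9 kcal/mol at ωB97M-V/def2-TZVP, a move by +0.6 kcal/mol. In its class, 32 steps computed alike, the same change comes to +0.1 kcal/mol in the median and to between -1.1 kcal/mol and +0.7 kcal/mol in eight of ten: this step lies inside that span. The class's median move is small, +0.1 kcal/mol, so it is the allowance that counts; take the barrier at M06-2X/def2-TZVP of a next step computed alike and add the median of its class; the barrier at ωB97M-V/def2-TZVP should lie within 1.2 kcal/mol of that: it held in eight of ten or more of these steps. This step's own barriers, 47.3 kcal/mol at M06-2X/def2-TZVP and 47.9 kcal/mol at ωB97M-V/def2-TZVP, differ by 0.6 kcal/mol; with the median added the sum reads 47.4 kcal/mol and misses by 0.5 kcal/mol: within the allowance. This step belongs to the 32 steps counted.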